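`[N-:1]=[N+:7]=[O:8].C[Si](C)(C)[C:3](C)=[CH2:2]>>C[Si](C)(C)[C@@:3]1(C)[O:8][N:7]=[N:1][CH2:2]1`

`[N-:1]=[N+:7]=[O:8].CC(=O)[C:3](C)=[CH2:2]>>CC(=O)[C@@:3]1(C)[O:8][N:7]=[N:1][CH2:2]1`

The two reactions drawn here belong to one class: read from left to right, each is a 1,3-dipolar cycloaddition of nitrous oxide to an alkene.

Same in both: the first partner is nitrous oxide, a chain of three atoms, N1, N7 and O8, drawn with the formal plus charge on N7 and the formal minus charge on N1. The second partner is an alkene with the same core each time: C2 is a terminal methylene, double-bonded to C3, and C3 carries a methyl group. Two bonds form in each reaction, O8-C3 and N1-C2. Nothing breaks as drawn. O8-N7 drops to a single bond, and so does C3-C2. N1-N7 is drawn double on both sides.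

The one change is the other group on C3. In the trimethylsilyl member it is a trimethylsilyl group, attached through silicon; in the acetyl member it is an acetyl group, attached through its carbonyl carbon. Note for later: this group sits directly on C3, an atom that gains a bond, O8-C3. The products are five-membered rings of O8, N7, N1, C2 and C3. In each, C3 is a ring carbon bearing the methyl group and the varied group, and C2 is a ring methylene.

Both members' barriers are counted from the separated molecules; all barriers here are electronic energies in the gas phase; one set of geometries, from B3LYP-D3(BJ)/def2-SVP, serves both levels; which barrier is the lower is said only for gaps over 1.0 kcal/mol.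

For the trimethylsilyl member the barrier at B3LYP/def2-SVP is 26.1 kcal/mol, for the acetyl member it is 27.9 kcal/mol; the trimethylsilyl member's is the lower by 1.8 kcal/mol.

The trimethylsilyl member's barrier stands at 19.9 kcal/mol and the acetyl member's at 22.7 kcal/mol at B3LYP-D3(BJ)/def2-SVP: the two lie 2.8 kcal/mol apart, and the trimethylsilyl member has the lower barrier.

The change from B3LYP/def2-SVP to B3LYP-D3(BJ)/def2-SVP moves the trimethylsilyl member's barrier by -6.2 kcal/mol and the acetyl member's by -5.2 kcal/mol; the gap between the two, counted as the acetyl member's barrier less the trimethylsilyl member's, changes from +1.8 kcal/mol to +2.8 kcal/mol, by 1.0 kcal/mol.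

Over 214 counted pairs, made of 201 reactions of this class, a single barrier moves by a median of 5.6 kcal/mol, the gap of a pair by a median of 0.4 kcal/mol, signs left aside; eight of ten gaps stay within 0.8 kcal/mol; 111 of the pairs have a gap that is called at B3LYP/def2-SVP: at B3LYP-D3(BJ)/def2-SVP the order is kept in 100 of these, turned round in none and too close to call in 11; the count takes in this pair too.

When a further pair of the class is taken up, the gap at B3LYP/def2-SVP carries over to B3LYP-D3(BJ)/def2-SVP as it is, within 0.8 kcal/mol in eight cases of ten; against a gap's 0.4 kcal/mol, a barrier's own median move is 5.6 kcal/mol: twice as much or more; what is counted is what the change of level does to a pair's gap, not the error of either level.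

This pair's own move of the gap, 1.0 kcal/mol, lies beyond the 0.8 kcal/mol that covers eight cases of ten; the pair's order holds: the trimethylsilyl member has the lower barrier at B3LYP/def2-SVP and at B3LYP-D3(BJ)/def2-SVP.

How often such an estimate holds was counted on some computed cases of the class; for further cases it may hold less often.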